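Let us put the step on the board and read it from left to right: `C/[CH:6]=[CH:2]/[CH:7]=[CH:3]/Cl.CN(C)C(=O)C[CH:1]=[O:8]>>CN(C)C(=O)C[C@@H:1]1[C@H:3](Cl)[CH:7]=[CH:2][C@H:6](C)[O:8]1`. We begin with the groups. The chain runs C6, C2, C7, C3, with a methyl group on C6 and a chlorine on C3. In the second molecule, C1 is an aldehyde carbon double-bonded to O8, and one methylene links C1 to the dimethylamide group.

As drawn, from left to right, this step is a hetero-Diels-Alder reaction of a diene with a heterodienophile.

We can trace the bonds on the drawing: C3-C1 forms, C6-O8 forms, and the reacting atoms make a ring of six atoms in an endo transition state. C1-O8 drops to a single bond, C3-C7 and C2-C6 drop to single bonds, and C7-C2 rises to a double bond.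

What should we anticipate from the structures alone? The forecaster reasoned that an aldehyde makes a poor dienophile toward a diene with no strong donor. The forecaster expected little help from the chlorine on C3 or the methyl on C6. It thought the amide one carbon removed would activate the aldehyde only by a weak inductive pull. A polarized, uneven transition state should trim the barrier somewhat, but the uncatalyzed step should still be demanding. For the overall energy, the forecaster reasoned that the step trades two pi bonds for two new single bonds. It expected a smaller release of energy than in an all-carbon case because one of the pi bonds lost belongs to a strong carbonyl.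

Now we need a common footing: unless something else is named, barriers are counted from the separated molecules and given in electronic energy, in the gas phase, at ωB97M-V/def2-TZVP//B3LYP-D3(BJ)/def2-SVP. How high is the climb? The calculation finds a barrier of 21.8 kcal/mol above the separated molecules, in electronic energy at ωB97M-V/def2-TZVP//B3LYP-D3(BJ)/def2-SVP in the gas phase. The blind forecast of 27.0 kcal/mol for the barrier in electronic energy above the separated molecules at ωB97M-V/def2-TZVP//B3LYP-D3(BJ)/def2-SVP in the gas phase lies 5.2 kcal/mol over the calculated value.

Let us hold the geometries still and change the level. On the geometries optimised at B3LYP-D3(BJ)/def2-SVP, the saddle point's and those of the minima on both sides, the barrier in electronic energy above the separated molecules in the gas phase comes to 16.2 kcal/mol at B3LYP-D3(BJ)/def2-SVP, 16.7 kcal/mol at B3LYP-D3(BJ)/6-31G(d), 22.9 kcal/mol at M06-2X/def2-TZVP, 22.0 kcal/mol at ωB97X-D/6-311+G(d,p) and 21.8 kcal/mol at ωB97M-V/def2-TZVP. We can take the shifts one at a time, each measured from the level of the geometry itself. We start with the same functional in another basis: going from B3LYP-D3(BJ)/def2-SVP to B3LYP-D3(BJ)/6-31G(d)//B3LYP-D3(BJ)/def2-SVP, in electronic energy in the gas phase, moves the barrier, counted from the separated molecules, by 0.5 kcal/mol: the two values count as about the same. Next, going from B3LYP-D3(BJ)/def2-SVP to M06-2X/def2-TZVP//B3LYP-D3(BJ)/def2-SVP, in electronic energy in the gas phase, raises the barrier, counted from the separated molecules, by 6.7 kcal/mol. Then, going from B3LYP-D3(BJ)/def2-SVP to ωB97X-D/6-311+G(d,p)//B3LYP-D3(BJ)/def2-SVP, in electronic energy in the gas phase, raises the barrier, counted from the separated molecules, by 5.8 kcal/mol.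

Where does the step lead? The path has a reaction energy of -18.9 kcal/mol between the minima at the two ends of the path, in electronic energy at ωB97M-V/def2-TZVP//B3LYP-D3(BJ)/def2-SVP in the gas phase. It also has a reaction energy of -15.8 kcal/mol between the minima at the two ends of the path, in electronic energy at B3LYP-D3(BJ)/def2-SVP in the gas phase. The step shows a reaction energy of -31.5 kcal/mol between the separate, relaxed molecules of the two sides, in electronic energy at ωB97M-V/def2-TZVP//B3LYP-D3(BJ)/def2-SVP in the gas phase. The blind forecast of -20.0 kcal/mol for the reaction energy in electronic energy between the separate, relaxed molecules of the two sides at ωB97M-V/def2-TZVP//B3LYP-D3(BJ)/def2-SVP in the gas phase lies 11.5 kcal/mol over the calculated value.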